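A: Start with what surrounds the sulfur in `CC(C)O[C:9]1=[CH:5][CH:3]=[C:4](C)[CH2:10][S:2](=O)(=O)[CH2:8]1>>CC(C)O[C:9](/[CH:5]=[CH:3]\[C:4](C)=[CH2:10])=[CH2:8].O=[S:2]=O`. S2 carries two oxygens and sits between two methylene carbons, C8 and C10. C8 is bonded to C9, which bears the isopropoxy group. C10 is bonded to C4, which bears a methyl group.

B: And what has to change?

A: C8-S2 and C10-S2 break, and sulfur dioxide leaves. C8-C9, C4-C10 and C5-C3 each rise to a double bond. C9-C5 and C3-C4 drop to a single bond.

A: As drawn, from left to right, this step is a cheletropic loss of sulfur dioxide from a 2,7-dihydrothiepine 1,1-dioxide to a hexa-1,3,5-triene whose middle double bond is cis along the chain.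

B: What would one have reasoned from the structures alone?

A: The forecaster reasoned that the isopropoxy group on C9 would loosen C8-S2. The methyl group on C4 should add a little help at C4-C10. Sulfur dioxide was expected to be a good leaving fragment. The forecaster concluded that the barrier would lie below that of the unsubstituted parent.

B: And the overall energy change?

A: The forecaster pictured two carbon-sulfur sigma bonds traded for two pi bonds and the conjugation of a triene, a mistaken count, since the net gain is only one pi bond. It reasoned that sulfur dioxide would be a very stable fragment. The electronic energy change was expected to be favourable.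

B: How high is the climb, then?

A: Barriers are counted from the reactant at its lowest located minimum; unless something else is named they are given in electronic energy, in the gas phase, at ωB97M-V/def2-TZVP//B3LYP-D3(BJ)/def2-SVP. The calculation gives a 36.5 kcal/mol barrier in electronic energy above the reactant at its lowest located minimum at ωB97M-V/def2-TZVP//B3LYP-D3(BJ)/def2-SVP in the gas phase. The blind forecast of 27.0 kcal/mol for the barrier in electronic energy above the reactant at its lowest located minimum at ωB97M-V/def2-TZVP//B3LYP-D3(BJ)/def2-SVP in the gas phase came out 9.5 kcal/mol too low.

B: That is the bare electronic energy. What comes with the vibrations?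

A: Zero-point energy brings a 34.2 kcal/mol barrier in electronic energy with zero-point energy above the reactant at its lowest located minimum at ωB97M-V/def2-TZVP//B3LYP-D3(BJ)/def2-SVP in the gas phase. With enthalpy comes a 34.6 kcal/mol barrier in enthalpy above the reactant at its lowest located minimum at ωB97M-V/def2-TZVP//B3LYP-D3(BJ)/def2-SVP in the gas phase. Free energy then gives a 33.8 kcal/mol barrier in free energy (harmonic, 1 atm) above the reactant at its lowest located minimum at ωB97M-V/def2-TZVP//B3LYP-D3(BJ)/def2-SVP in the gas phase.

B: And the soft modes?

A: The treatment after Grimme gives each vibration an entropy between that of a harmonic oscillator and that of a free rotor, the closer to the rotor the softer the vibration, while zero-point energy and enthalpy stay harmonic. That treatment yields a 33.7 kcal/mol barrier in free energy (low modes after Grimme, 1 atm) above the reactant at its lowest located minimum at ωB97M-V/def2-TZVP//B3LYP-D3(BJ)/def2-SVP in the gas phase.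

B: What about the standard state?

A: The harmonic treatment there gives a 33.8 kcal/mol barrier in free energy (harmonic, 1 M) above the reactant at its lowest located minimum at ωB97M-V/def2-TZVP//B3LYP-D3(BJ)/def2-SVP in the gas phase. The treatment after Grimme gives a 33.7 kcal/mol barrier in free energy (low modes after Grimme, 1 M) above the reactant at its lowest located minimum at ωB97M-V/def2-TZVP//B3LYP-D3(BJ)/def2-SVP in the gas phase.

B: Where does the step lead?

A: The path ends with a reaction energy of 19.5 kcal/mol in electronic energy between the minima at the two ends of the path at ωB97M-V/def2-TZVP//B3LYP-D3(BJ)/def2-SVP in the gas phase. The geometry method has a reaction energy of 9.2 kcal/mol in electronic energy between the minima at the two ends of the path at B3LYP-D3(BJ)/def2-SVP in the gas phase. Full separation brings a reaction energy of 26.9 kcal/mol in electronic energy between the separate, relaxed molecules of the two sides at ωB97M-V/def2-TZVP//B3LYP-D3(BJ)/def2-SVP in the gas phase. The blind forecast of -5.0 kcal/mol for the reaction energy in electronic energy between the separate, relaxed molecules of the two sides at ωB97M-V/def2-TZVP//B3LYP-D3(BJ)/def2-SVP in the gas phase came out 31.9 kcal/mol too low.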